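Notes to self: one saddle point, several barriers. Two bonds to make in `C[C:1]#[N+:3][O-:9].C[N:5]=[CH2:4]>>C[C:1]1=[N:3][O:9][CH2:4][N:5]1C`: C1-N5 and O9-C4. Nothing on the drawing breaks outright. C1-N3 goes from triple to double, and N5-C4 drops to a single bond. On the left, N3 has a formal plus and O9 a formal minus; on the right, both charges are gone. C1 keeps its methyl group, N5 keeps its own, and C4 is the methylene end of the imine partner. The three-atom chain C1, N3, O9 is open at both ends, and the pair N5, C4 bridges those ends. The drawn product is a ring of five atoms: C1, N3, O9, C4, N5. As drawn, from left to right, this step is a 1,3-dipolar cycloaddition of a nitrile oxide to an imine.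

So what do I write down when someone asks for "the barrier"? How high is it, and counted from where? How much does the number move with the level of theory? And what does a continuum solvent do to it?

Convention for these notes: energies are given in electronic energy at ωB97M-V/def2-TZVP//B3LYP-D3(BJ)/def2-SVP in the gas phase and a barrier is counted from the separated molecules, unless something else is named. On that footing the calculation has a barrier of 11.8 kcal/mol above the separated molecules, in electronic energy at ωB97M-V/def2-TZVP//B3LYP-D3(BJ)/def2-SVP in the gas phase.

The separated molecules are one possible zero. For the same saddle point, a second starting point brings the count to a barrier of 16.7 kcal/mol above the complex of the two partners, in electronic energy at ωB97M-V/def2-TZVP//B3LYP-D3(BJ)/def2-SVP in the gas phase. How far apart do the two zeros lie on the geometry's own level? Counted from the complex of the two partners the barrier in electronic energy at B3LYP-D3(BJ)/def2-SVP in the gas phase is 7.0 kcal/mol higher than counted from the separated molecules. Keep basis-set superposition in mind: with a double-zeta basis, partners that sit close use each other's basis functions, so the complex and the saddle point both come out a few kcal/mol too low relative to the separated molecules.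

Now the level of theory. Keep the geometries, swap the energy evaluation, and see what each choice gives. One set of structures, the saddle point and the minima on both sides as optimised at B3LYP-D3(BJ)/def2-SVP, gives a barrier in electronic energy above the separated molecules in the gas phase of 8.3 kcal/mol at B3LYP-D3(BJ)/def2-SVP, 12.8 kcal/mol at B3LYP/6-31G(d), 14.3 kcal/mol at M06-2X/def2-TZVP, 12.1 kcal/mol at ωB97X-D/6-311+G(d,p) and 11.8 kcal/mol at ωB97M-V/def2-TZVP.

It helps to have each shift on its own line in my head. The first one: set against B3LYP-D3(BJ)/def2-SVP, B3LYP/6-31G(d)//B3LYP-D3(BJ)/def2-SVP raises the barrier, counted from the separated molecules, by 4.5 kcal/mol; both barriers are in electronic energy in the gas phase. Next, set against B3LYP-D3(BJ)/def2-SVP, M06-2X/def2-TZVP//B3LYP-D3(BJ)/def2-SVP raises the barrier, counted from the separated molecules, by 6.0 kcal/mol; both barriers are in electronic energy in the gas phase. And the third: set against B3LYP-D3(BJ)/def2-SVP, ωB97X-D/6-311+G(d,p)//B3LYP-D3(BJ)/def2-SVP raises the barrier, counted from the separated molecules, by 3.8 kcal/mol; both barriers are in electronic energy in the gas phase.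

Solvent comes last, with two continuum models for each of two solvents. Starting with the polar nitrile medium, going from the gas phase to a conductor-like polarizable continuum model of acetonitrile at B3LYP-D3(BJ)/def2-SVP, in electronic energy, raises the barrier, counted from the separated molecules, by 1.8 kcal/mol. Its second model: going from the gas phase to the SMD (solvation model based on density) continuum model of acetonitrile at B3LYP-D3(BJ)/def2-SVP, in electronic energy, raises the barrier, counted from the separated molecules, by 1.4 kcal/mol. Swapping the solvent, going from the gas phase to a conductor-like polarizable continuum model of toluene at B3LYP-D3(BJ)/def2-SVP, in electronic energy, moves the barrier, counted from the separated molecules, by 1.0 kcal/mol: the two values count as about the same. And for the remaining model, going from the gas phase to the SMD (solvation model based on density) continuum model of toluene at B3LYP-D3(BJ)/def2-SVP, in electronic energy, moves the barrier, counted from the separated molecules, by 0.9 kcal/mol: the two values count as about the same.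

Where does the step lead, once the ring has closed? The step shows a reaction energy that comes to -41.1 kcal/mol between the minima at the two ends of the path, in electronic energy at ωB97M-V/def2-TZVP//B3LYP-D3(BJ)/def2-SVP in the gas phase. The same step shows a reaction energy that comes to -33.8 kcal/mol between the minima at the two ends of the path, in electronic energy at B3LYP-D3(BJ)/def2-SVP in the gas phase.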